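`COC(OC)[C-:7]([N+:9]#[C:2]C)[C:6](C)=[O:4]`

Which bonds between C2, O4, C6, C7 and N9 have to be made and broken in `COC(OC)[C-:7]([N+:9]#[C:2]C)[C:6](C)=[O:4]>>COC(OC)[c:7]1[n:9][c:2](C)[o:4][c:6]1C`? The step drawn here, read from left to right, is a ring closure of a C-acyl nitrile ylide to an oxazole. C2-O4 has to be made: it is the one new bond in the drawing, and no bond is lost outright. The left side is a single open-chain molecule. Its C7 carries a formal negative charge, its N9 carries a formal positive charge, and a triple bond joins N9 to C2. C6 is a carbonyl carbon, doubly bonded to O4. The new bond C2-O4 joins this carbonyl oxygen to the carbon at the end of the triple bond. The right side is also a single molecule, and it holds the same atoms as the left side. It is neutral, and its five-membered ring holds three carbons, one nitrogen and one oxygen. Written with alternating single and double bonds in the ring, C2-N9 drops to a double bond, C6-O4 drops to a single bond, and C7-C6 rises to a double bond. O4 is now the ring oxygen and N9 the ring nitrogen, and neither C7 nor N9 bears a formal charge. C2 bears a methyl group, C6 bears a second methyl group, and C7 bears a dimethoxymethyl group, a carbon with two methoxy groups and one hydrogen. A single level serves throughout, B3LYP-D3(BJ)/def2-SVP in the gas phase, for geometries and harmonic frequencies too; both reaction energies are differences between the reactant and the product, each at its lowest located minimum, product side less reactant side; in this class one molecule becomes another. This step has an electronic reaction energy of -40.9 kcal/mol; with zero-point energy it stands at -38.7 kcal/mol: a correction of +2.2 kcal/mol. Zero-point energy is what vibrations hold even at absolute zero, and the correction is its change from the reactant side to the product side; as many molecules leave as entered, and what changes is how stiff the vibrations are. Whatever the class, over 17,607 computed steps in which one molecule becomes another, the largest with 26 non-hydrogen atoms, the median of the corrections is 0.0 kcal/mol and four in five fall between -0.9 kcal/mol and +1.9 kcal/mol; a step of an unknown class can go by the rule by the count of molecules: its electronic reaction energy alone, with a margin of 1.9 kcal/mol. Counting this class alone, 54 steps give a median correction of +2.2 kcal/mol, four in five between +1.8 kcal/mol and +2.5 kcal/mol; the step told here stands inside that range. The class's own rule puts the reaction energy with zero-point energy of a further step of the class at its electronic reaction energy plus 2.2 kcal/mol, margin 0.4 kcal/mol, and at least four in five of the counted corrections lie that near the median; such a margin covers the correction alone and says nothing of how accurate either reaction energy is. On this step the rule by the count of molecules adds nothing: -40.9 kcal/mol against -38.7 kcal/mol computed, 2.2 kcal/mol apart, outside the count's margin of 1.9 kcal/mol. With the class's median, -40.9 kcal/mol plus 2.2 kcal/mol, the estimate for this step, -38.7 kcal/mol, meets the computed value to the tenth; here the class's rule comes nearer. This step's electronic reaction energy is better taken from ωB97M-V/def2-TZVP, which on the same geometries gives -48.3 kcal/mol.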